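`Cc1ccc([N:7]=[N+:9]=[N-:5])cc1.C/[CH:4]=[CH:6]\[N+](=O)[O-]`

How high is the barrier of this azide addition when the 4-methylphenyl group on N7 is exchanged for a trimethylsilyl group, and what happens at the transition state?

Start with what is drawn. In `Cc1ccc([N:7]=[N+:9]=[N-:5])cc1` the 4-methylphenyl group sits on N7, and in `C[Si](C)(C)[N:7]=[N+:9]=[N-:5]` a trimethylsilyl group stands in the same place. The partner in both reactions is `C/[CH:4]=[CH:6]\[N+](=O)[O-]`, with a methyl group on C4 and a nitro group on C6. The reaction of the first member is `Cc1ccc([N:7]=[N+:9]=[N-:5])cc1.C/[CH:4]=[CH:6]\[N+](=O)[O-]>>Cc1ccc([N:7]2[N:9]=[N:5][C@H:6]([N+](=O)[O-])[C@@H:4]2C)cc1`. Two bonds form, N7-C4 and N5-C6, and the product holds a five-membered ring. The one change sits directly on an atom that gains a bond.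

From these structures the forecaster reasoned that the 4-methylphenyl group would conjugate with the lone pair on N7 and lower the energy of the reactant. Bending the azide should then give part of that stabilization back as a distortion cost. The forecaster argued that the trimethylsilyl group would offer no pi system for that lone pair, and that this azide would be the better donor with no such penalty on bending. The forecaster concluded that the trimethylsilyl member would have the lower barrier and that a definite gap would separate the two.

Unless something else is named, barriers are counted from the separated molecules and given in electronic energy, in the gas phase, at ωB97M-V/def2-TZVP//B3LYP-D3(BJ)/def2-SVP. The blind forecast that the trimethylsilyl member would have the lower barrier does not hold: the barrier in electronic energy above the separated molecules at ωB97M-V/def2-TZVP//B3LYP-D3(BJ)/def2-SVP in the gas phase for the trimethylsilyl member, 19.9 kcal/mol, is higher than that for the 4-methylphenyl member, 16.9 kcal/mol. In the calculation, the barrier in electronic energy above the separated molecules at ωB97M-V/def2-TZVP//B3LYP-D3(BJ)/def2-SVP in the gas phase of the 4-methylphenyl member lies 3.0 kcal/mol below that of the trimethylsilyl member. On the margin between the two, the blind forecast of 2.0 kcal/mol for the gap by which the trimethylsilyl member would lie below the other, both barriers taken in electronic energy above the separated molecules at ωB97M-V/def2-TZVP//B3LYP-D3(BJ)/def2-SVP in the gas phase, came out 5.0 kcal/mol too large.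

Now look at each transition state. By bond order is meant the Wiberg bond order in the IAO basis, at B3LYP-D3(BJ)/def2-SVP. Take the bond at the changed atom. N7-C4 stands at 39% of its change in bond order at the transition state of the 4-methylphenyl member, and N7-C4 stands at 44% of its change in bond order at the transition state of the trimethylsilyl member.

Turn then to N5-C6, at the terminal nitrogen. The two members are about the same in the mean share of their change in bond order that the two forming bonds have made and the share of its change in bond order that N5-C6 has made, all at the transition state. Within the aryl member, N7-C4 and N5-C6 are about equally far along at the transition state of the 4-methylphenyl member.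

You may also ask how evenly the two new bonds change in each member. Here the synchronicity at the transition state of the trimethylsilyl member, 0.88, is smaller than that at the transition state of the 4-methylphenyl member, 0.95. As for the place of the saddle point along the path, the transition state is early in both members.

At the product end of the step, the reaction energy in electronic energy between the separate, relaxed molecules of the two sides at ωB97M-V/def2-TZVP//B3LYP-D3(BJ)/def2-SVP in the gas phase for the trimethylsilyl member, -24.0 kcal/mol, is higher than that for the 4-methylphenyl member, -28.7 kcal/mol. To close, the two members again: the barrier in electronic energy above the separated molecules at B3LYP-D3(BJ)/def2-SVP in the gas phase for the 4-methylphenyl member, 11.7 kcal/mol, is lower than that for the trimethylsilyl member, 14.6 kcal/mol.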